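Look at this step with me, and keep the drawing in front of you: `CC1=C(C(=O)OCC=C)C(c2ccc(s2)[N+](=O)[O-])C(=C(N1)C)C(OC[CH:3]=[CH2:9])=O.C1CCC([C:4]#[N+:5][O-:7])CC1>>[N:5]1=[C:4](C2CCCCC2)[CH2:9][C@@H:3](COC(C2[C@H](c3ccc([N+]([O-])=O)s3)C(C(=O)OCC=C)=C(NC=2C)C)=O)[O:7]1`

The forecaster thought that the alkene of the substrate was essentially unactivated. The forecaster was given the structures, the bonds that change, the method and the questions, but no number. It reasoned that a methylene group separated the ester oxygen from the alkene, so neither conjugation nor strong polarisation should help. What about the cyclohexyl group on C4? The forecaster judged it a simple alkyl group with little electronic effect. And the dihydropyridine ring with its nitrothiophene? The forecaster thought they lay too distant from the reacting atoms to act on them directly. They should matter mainly by keeping the two partners close through dispersion and dipolar contacts. It reasoned that this would make the barrier larger, because some favourable contacts would be lost at the saddle point. You should add one more cost to its account, since it expected the nitrile oxide to bend at carbon and nitrogen and the alkene to begin to pyramidalise.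

How should the two new bonds compare? The forecaster expected C9-C4 to be the shorter one at the saddle point. It reasoned that carbon-carbon overlap would be stronger, and that the substituted C3 would develop partial positive character suited to attack by oxygen. The oxygen end was expected to reach across a wider gap.

Now read the drawing once more. C3 and C9 are the two alkene carbons of one allyl arm, and C9 is the terminal one. C4, N5 and O7 belong to the cyclohexyl nitrile oxide. Two bonds form, C9-C4 and C3-O7. The other allyl arm carries no label, and it appears unchanged in the product.

In kind, the step is a cycloaddition of a nitrile oxide to a terminal alkene.

The origin of the geometries and energies is OrbMol v2, a neural network potential. The potential approximates ωB97M-V with def2-TZVPD. Geometries and energies both carry a correction from a small network taught on like steps at the potential's target DFT level.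

One convention covers the energies you are about to meet: energies are gas-phase electronic energy, counted from the complex of both partners.

So how high is the climb? The computation finds a 21.4 kcal/mol barrier. The blind guess of 16.0 kcal/mol for the barrier came out 5.4 kcal/mol too low. The barrier starts from one conformer and arrangement of the partners, and a lower one may exist.

And the energy of the step overall? Next comes a -36.2 kcal/mol reaction energy, from the first minimum to the last.

Let us turn to the transition state itself. Charges and Wiberg bond orders stem from GFN2-xTB. For the two new bonds you read a C9-C4 bond order of 0.31 at the transition state and a C3-O7 bond order of 0.20. The bonds that the partners bring with them show a C9-C3 bond order of 1.66, a C4-N5 bond order of 2.09 and an N5-O7 bond order of 1.35.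

What do the distances say? Take the carbon-carbon bond, and set C9-C4 measuring 1.51 Å in the path's last minimum beside a C9-C4 length of 2.09 Å in the transition structure. The forecast of 2.22 Å for C9-C4 proved 0.13 Å too long.

Turn to the oxygen side, and you have a C3-O7 separation of 1.43 Å at the product end beside C3-O7 of length 2.33 Å at the saddle point. The forecast of 2.42 Å for C3-O7 ended up 0.09 Å too long.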